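`[CH:3]#[CH:9].Brc1ccc([S:4][OH:5])cc1`

The two alkyne carbons C3 and C9 carry one hydrogen each and no other group, so the two ends of the triple bond differ only in their labels. The second partner carries a para-bromophenyl ring on S4, with the bromine across the ring from S4 and on none of the reacting atoms. S4 is also bonded to O5, and O5 bears H5, so the chain S4, O5, H5 is the reacting part of this partner. The reaction as drawn is `[CH:3]#[CH:9].Brc1ccc([S:4][OH:5])cc1>>Brc1ccc([S@@:4]([CH:9]=[CH2:3])=[O:5])cc1`. The step drawn here, read from left to right, is a syn addition of a sulfenic acid to an alkyne over five centres, giving the vinyl sulfoxide. Two bonds form, C3-H5 and C9-S4, and one breaks, O5-H5. C3-C9 is drawn triple on the left and double on the right. On the right, C9 carries S4 and C3 carries the former H5, so the two new bonds stand on neighbouring carbons, and O5 is drawn doubly bonded to S4, with H5 gone from it. The five named atoms C3, C9, S4, O5 and H5 are the ones to watch. The bromine and the ring carbons carry no label, and none of their bonds stands among those that change as drawn. The drawing leaves open the energy along the path and the state of these bonds at its summit. Two conventions come in at this point. The charges are IAO charges and the bond orders are of Wiberg's kind, in the IAO basis. Unless something else is named, barriers are counted from the complex of the two partners and given in electronic energy, in the gas phase, at B3LYP-D3(BJ)/def2-SVP. Along the path the bonds change in one stage.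

Where does the transition state lie? In the calculation, the transition state is reached at 49% of the stretch of the path in which the bonds change. Judged by how far the bond changes have come, the transition state is early. The atoms to look at there are H5, set between O5 and C3, and the pair C9 and S4. How long are C3-H5, C9-S4 and O5-H5 at this point, and what bond orders do they carry? Computed along the path, once 49% of the stretch of the path in which the bonds change lies behind, the electronic energy at B3LYP-D3(BJ)/def2-SVP in the gas phase has come to 15.5 kcal/mol above the complex of the two partners; C3-H5 measures 1.45 Å (bond order 0.36), C9-S4 measures 2.37 Å (0.38), O5-H5 measures 1.17 Å (0.51). How high is the climb to this saddle point? The calculation gives a barrier of 15.5 kcal/mol in electronic energy above the complex of the two partners at B3LYP-D3(BJ)/def2-SVP in the gas phase. Right beside it stands a barrier of 19.1 kcal/mol in electronic energy above the complex of the two partners at ωB97M-V/def2-TZVP//B3LYP-D3(BJ)/def2-SVP in the gas phase.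

On the other side of the saddle point, the atoms to look at are again H5, now to be read against C3 and O5, and S4 against C9. On the computed path, once 97% of the stretch of the path in which the bonds change lies behind, the electronic energy at B3LYP-D3(BJ)/def2-SVP in the gas phase has come to 12.2 kcal/mol below the complex of the two partners; C3-H5 measures 1.10 Å (bond order 0.89), C9-S4 measures 1.99 Å (0.77), O5-H5 measures 1.97 Å (0.04). The point at 97% of that stretch is not the path's end: its energy stands 6.4 kcal/mol above the minimum at the product end of the path. The step as a whole comes out with a reaction energy of -18.6 kcal/mol in electronic energy between the minima at the two ends of the path at B3LYP-D3(BJ)/def2-SVP in the gas phase.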